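I start with what the forecaster could see. It had the drawn structures, the list of bonds that change, the level and the medium. It had no number from the calculation. I keep to the same order: structures, then numbers.

The reactant is `C[C@@H:2](c1ccco1)/[CH:6]=[CH:3]\[CH:9]=[CH2:4]`. I read it atom by atom. C2 carries a methyl group, a furyl ring, the hydrogen H2 and the chain carbon C6. The chain goes on through C3 and C9 and ends at the methylene carbon C4. The product is `C/[C:2](c1ccco1)=[CH:6]/[CH:3]=[CH:9]\[CH3:4]`. There the former H2 sits on C4, and C4 has become a methyl end. So H2-C2 breaks and H2-C4 forms. In the drawing C2-C6 rises to a double bond and C3-C9 rises to a double bond. C6-C3 drops to a single bond, and so does C9-C4. One hydrogen moves from one end of a five-carbon frame to the other, and the double bonds move over by one place.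

Now the forecast. The forecaster pictured the hydrogen bridging the two chain ends in a cyclic arrangement. It reasoned that the unsubstituted parent of this shift has a high barrier. It thought the furyl ring and the methyl group on C2 would stabilise the character that develops at the carbon the hydrogen leaves. It also expected the conjugated product to pull the saddle somewhat toward the reactant side. The barrier should therefore come out below that of the parent, the forecaster concluded. For the geometry it expected the breaking bond to be stretched and the forming bond to be slightly the longer of the two. The forecaster judged both bonds to be roughly midway, and it would class the transition state as central.

I turn to the calculation, geometry first. The hydrogen begins on C2, where the optimised path has H2-C2 at 1.11 Å at the reactant end of the path. At the saddle point I find H2-C2 at 1.46 Å at the transition state. On this breaking bond: the forecast of 1.38 Å for H2-C2 is 0.08 Å shorter than the calculated value and counts as a hit. Next the other end of the frame. The same structure has H2-C4 at 1.44 Å. The forecast of 1.46 Å for H2-C4 is 0.02 Å longer than the calculated value and counts as a hit. When the transfer is done, the calculation leaves H2-C4 at 1.10 Å at the product end of the path.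

How far has each bond come at the top? One convention before I go on: by bond order is meant the Wiberg bond order in the IAO basis, by charge the IAO charge, at B3LYP-D3(BJ)/def2-SVP. Counted that way, H2-C2 has made 52% of its change in bond order at the transition state, and H2-C4 has made 47% of its change in bond order. I also note that on average the two forming and breaking bonds stand at 50% of their change in bond order. The carbon frame at that point shows C2-C6 with a bond order of 1.27 and C6-C3 with a bond order of 1.53. Along the rest of the chain come C3-C9 with a bond order of 1.39 and C9-C4 with a bond order of 1.42. As to where the saddle lies on the path, the blind forecast that the transition state would be central holds: this is a central transition state.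

Only the energy is left. I fix the terms once: unless something else is named, an energy here is an electronic energy at ωB97M-V/def2-TZVP on geometries from B3LYP-D3(BJ)/def2-SVP in the gas phase, and a barrier is counted from the reactant at its lowest located minimum. What does the step give back overall? The two sides differ by a reaction energy in electronic energy between the separate, relaxed molecules of the two sides at ωB97M-V/def2-TZVP//B3LYP-D3(BJ)/def2-SVP in the gas phase that comes to -5.3 kcal/mol. And how high is the top? The climb from the reactant to the saddle point is a barrier in electronic energy above the reactant at its lowest located minimum at ωB97M-V/def2-TZVP//B3LYP-D3(BJ)/def2-SVP in the gas phase that comes to 37.1 kcal/mol. Set against that number, the blind forecast of 30.0 kcal/mol for the barrier in electronic energy above the reactant at its lowest located minimum at ωB97M-V/def2-TZVP//B3LYP-D3(BJ)/def2-SVP in the gas phase lies 7.1 kcal/mol under the calculated value.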